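How high is the barrier of this step, and how far does that number depend on the way it is quoted?

In `Br[c:1]1[cH:5][cH:9]o[cH:4]1` the bromine stands on C1, which is bonded to the reacting carbon C4. The other reacting carbon, C9, is bonded to C5, which carries a hydrogen, and both C4 and C9 are joined to the ring oxygen. In `[O:6]=[CH:3]C(F)F` the difluoromethyl group stands on the carbonyl carbon C3, and O6 is the carbonyl oxygen. The reaction as drawn is `Br[c:1]1[cH:5][cH:9]o[cH:4]1.FC(F)[CH:3]=[O:6]>>FC(F)[C@@H:3]1[C@H:9]2O[C@H:4]([C:1](Br)=[CH:5]2)[O:6]1`. As drawn, from left to right, this step is a hetero-Diels-Alder reaction of a diene with a heterodienophile. Two bonds form, C9-C3 and C4-O6. C3-O6, C1-C4 and C5-C9 drop to single bonds and C5-C1 rises to a double bond.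

The forecaster reasoned that the furan ring would give up its special stability, and that this would raise the barrier. It reasoned that losing the carbonyl pi bond would also make the reaction less exothermic. The difluoromethyl group should make the aldehyde a reactive partner and should help the barrier. The forecaster concluded that the reaction would be exothermic and that a barrier would stand in its way.

For the numbers that now come, unless the sentence names something else, read every energy as electronic energy at ωB97M-V/def2-TZVP on geometries from B3LYP-D3(BJ)/def2-SVP in the gas phase and every barrier as measured from the separated molecules. The calculation arrives at a barrier of 17.9 kcal/mol in electronic energy above the separated molecules at ωB97M-V/def2-TZVP//B3LYP-D3(BJ)/def2-SVP in the gas phase. The blind forecast of 26.0 kcal/mol for the barrier in electronic energy above the separated molecules at ωB97M-V/def2-TZVP//B3LYP-D3(BJ)/def2-SVP in the gas phase was 8.1 kcal/mol too high.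

The starting point of the count is the next question, since two partners can also begin as a complex. The same saddle point carries a barrier of 22.4 kcal/mol in electronic energy above the complex of the two partners at ωB97M-V/def2-TZVP//B3LYP-D3(BJ)/def2-SVP in the gas phase. At the level of the geometries, counted from the complex of the two partners the barrier in electronic energy at B3LYP-D3(BJ)/def2-SVP in the gas phase is 6.8 kcal/mol higher than counted from the separated molecules. Keep basis-set superposition in mind: with a double-zeta basis, partners that sit close use each other's basis functions, so the complex and the saddle point both come out a few kcal/mol too low relative to the separated molecules.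

Now the level of theory: with the saddle point and the minima on both sides kept as optimised at B3LYP-D3(BJ)/def2-SVP, the barrier in electronic energy above the separated molecules in the gas phase comes to 15.7 kcal/mol at B3LYP-D3(BJ)/def2-SVP, 20.7 kcal/mol at B3LYP/6-31G(d), 14.9 kcal/mol at M06-2X/6-31G(d), 12.0 kcal/mol at PBE0-D3(BJ)/def2-SVP and 17.9 kcal/mol at ωB97M-V/def2-TZVP. Set against the level of the geometries, in electronic energy in the gas phase, the change from B3LYP-D3(BJ)/def2-SVP to B3LYP/6-31G(d)//B3LYP-D3(BJ)/def2-SVP raises the barrier, counted from the separated molecules, by 5.0 kcal/mol. A second comparison of this kind: in electronic energy in the gas phase, the change from B3LYP-D3(BJ)/def2-SVP to PBE0-D3(BJ)/def2-SVP//B3LYP-D3(BJ)/def2-SVP lowers the barrier, counted from the separated molecules, by 3.7 kcal/mol. A third one remains: in electronic energy in the gas phase, the change from B3LYP-D3(BJ)/def2-SVP to M06-2X/6-31G(d)//B3LYP-D3(BJ)/def2-SVP moves the barrier, counted from the separated molecules, by 0.8 kcal/mol: the two values count as about the same.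

A continuum solvent enters last. For the polar medium, going from the gas phase to a conductor-like polarizable continuum model of acetonitrile at B3LYP-D3(BJ)/def2-SVP, in electronic energy, moves the barrier, counted from the separated molecules, by 0.7 kcal/mol: the two values count as about the same; going from the gas phase to the SMD (solvation model based on density) continuum model of acetonitrile at B3LYP-D3(BJ)/def2-SVP, in electronic energy, lowers the barrier, counted from the separated molecules, by 1.4 kcal/mol. The other solvent comes next: going from the gas phase to a conductor-like polarizable continuum model of toluene at B3LYP-D3(BJ)/def2-SVP, in electronic energy, moves the barrier, counted from the separated molecules, by 0.3 kcal/mol: the two values count as about the same; going from the gas phase to the SMD (solvation model based on density) continuum model of toluene at B3LYP-D3(BJ)/def2-SVP, in electronic energy, moves the barrier, counted from the separated molecules, by 0.6 kcal/mol: the two values count as about the same.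

That leaves where the step leads. The step has a reaction energy that comes to -6.0 kcal/mol in electronic energy between the separate, relaxed molecules of the two sides at ωB97M-V/def2-TZVP//B3LYP-D3(BJ)/def2-SVP in the gas phase. The blind forecast of -10.0 kcal/mol for the reaction energy in electronic energy between the separate, relaxed molecules of the two sides at ωB97M-V/def2-TZVP//B3LYP-D3(BJ)/def2-SVP in the gas phase was 4.0 kcal/mol too low. The path has a reaction energy that comes to -1.4 kcal/mol in electronic energy between the minima at the two ends of the path at ωB97M-V/def2-TZVP//B3LYP-D3(BJ)/def2-SVP in the gas phase. The same path has a reaction energy that comes to 4.3 kcal/mol in electronic energy between the minima at the two ends of the path at B3LYP-D3(BJ)/def2-SVP in the gas phase.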